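`Fc1ccccc1[C@H:6]1[CH2:8][C@H:5]2[CH:9]=[CH:2][C@@H:11]1[CH:10]=[CH:4]2>>Fc1ccccc1[CH:6]=[CH2:8].[cH:5]1[cH:9][cH:2][cH:11][cH:10][cH:4]1`

`O=C(C(F)(F)F)[C@@H:6]1[CH2:8][C@@H:5]2[CH:9]=[CH:2][C@H:11]1[CH:10]=[CH:4]2>>O=C(C(F)(F)F)[CH:6]=[CH2:8].[cH:5]1[cH:9][cH:2][cH:11][cH:10][cH:4]1`

The pair shown is made of two reactions of a single class: from left to right as drawn, a retro-Diels-Alder loss of an alkene from a bicyclooctadiene to an arene each time.

The single change between the two structures is the group on C6: a 2-fluorophenyl group in the 2-fluorophenyl member, a trifluoroacetyl group in the trifluoroacetyl member. In each member the left-hand side is one bicyclic molecule. Its bridgehead atoms C5 and C11 are linked by three bridges: C9 and C2, joined by a double bond; C4 and C10, joined by a double bond; and C8 and C6, joined by a single bond. The right-hand side is two molecules: benzene, whose six-membered ring is C5, C9, C2, C11, C10 and C4, and an alkene made of C6 and C8 with the group on C6.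

In both members, C5-C8 and C11-C6 break. C6-C8 rises to a double bond. C5-C9, C5-C4, C2-C11, C11-C10, C9-C2 and C10-C4, drawn as four single and two double bonds on the left, are the six bonds of the benzene ring on the right.

On both sides the group stands directly on C6, an atom whose bonds change: on the left C6 holds the bond to C11 that breaks, and on the right it is one end of the new double bond. In the 2-fluorophenyl member a ring carbon is bonded to C6, and the fluorine stands further off, on the neighbouring ring carbon. In the trifluoroacetyl member the carbonyl carbon is bonded to C6, and the trifluoromethyl group stands further off, on that carbonyl carbon.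

One definition serves both members: right-hand side less left-hand side, taken between the separate, relaxed molecules of the two sides; which member has the lower, that is the more negative, reaction energy is said only for differences above 1.0 kcal/mol; the reaction energies compared are electronic ones, for the gas phase; the same structures, those optimised at B3LYP-D3(BJ)/def2-SVP, are used at both levels.

For the reaction energy at B3LYP/def2-SVP the calculation returns -18.3 kcal/mol for the 2-fluorophenyl member and -14.7 kcal/mol for the trifluoroacetyl member; the two differ by 3.6 kcal/mol, with the 2-fluorophenyl member the lower.

Taken at B3LYP-D3(BJ)/def2-SVP, the reaction energy is -8.1 kcal/mol in the 2-fluorophenyl member's case and -5.1 kcal/mol in the trifluoroacetyl member's; the 2-fluorophenyl member's reaction energy is the lower of the two, by 3.0 kcal/mol.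

On paper, the trifluoroacetyl member's reaction forwards and the 2-fluorophenyl member's backwards add up to an exchange, whose energy is the trifluoroacetyl member's reaction energy less the 2-fluorophenyl member's.

From B3LYP/def2-SVP to B3LYP-D3(BJ)/def2-SVP, +10.2 kcal/mol is the shift of the 2-fluorophenyl member's reaction energy and +9.6 kcal/mol that of the trifluoroacetyl member's; with its sign, the difference is +3.6 kcal/mol before and +3.0 kcal/mol after the change, 0.6 kcal/mol apart.

From 83 reactions of this class 86 pairs were formed and counted: 0.2 kcal/mol is the median size of a difference's change, 8.2 kcal/mol that of a reaction energy's shift; in eight pairs out of ten the change is 0.8 kcal/mol or less; of 32 pairs with a lower member at B3LYP/def2-SVP, that member is still the lower at B3LYP-D3(BJ)/def2-SVP in 31, the other one in none, and the call is too close in 1; this pair was itself counted.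

If the pair is a new one of this class, no correction is applied: the difference at B3LYP/def2-SVP is taken over at B3LYP-D3(BJ)/def2-SVP, and eight times out of ten that misses by 0.8 kcal/mol or less; the lower member stays the lower in 31 of 32 pairs that can be ranked; the 0.2 kcal/mol of a difference compares with 8.2 kcal/mol for a reaction energy on its own: at least double; the counts compare one setting with the other and give no verdict on either level.

This pair's own difference changes by 0.6 kcal/mol between the two settings, within the rule's 0.8 kcal/mol; the 2-fluorophenyl member stays the lower member, at B3LYP/def2-SVP and at B3LYP-D3(BJ)/def2-SVP.

How often such an estimate holds was counted on some computed cases of the class; for further cases it may hold less often.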